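Start with what the forecaster had on the desk: two drawn structures, the bonds that change and the question asked. It saw no energy, no distance and no bond order from the calculation.

The reaction as drawn is `C/[N:7]=[N+:2](\C)[N-:8]C.CS[C:4]#[C:9]C>>CS[C:4]1=[C:9](C)[N:7](C)[N:2](C)[N:8]1C`. As drawn, from left to right, this step is a 1,3-dipolar cycloaddition of an azimine to an alkyne. Partner A is `C/[N:7]=[N+:2](\C)[N-:8]C`, which bears N2, N7 and N8, and partner B is `C[C:9]#[C:4]SC`, which bears C4 and C9.

Reading the drawing is the easy part. Partner A is a chain of three nitrogens, N7, N2 and N8, and each of them bears a methyl group. The formal plus charge sits on N2 and the formal minus charge on N8, with a double bond drawn between N7 and N2. Partner B has a triple bond between C4 and C9, with a methylthio group on C4 and a methyl group on C9. Two bonds form, N7-C9 and N8-C4, and a five-membered ring closes. N7-N2 drops to a single bond, and the carbon-carbon triple bond ends up as the ring double bond.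

From these drawings the forecaster reasoned that the methyl groups would make partner A electron-rich and nucleophilic at its two ends. It thought partner B would be electron-rich too, with the sulfur lone pair pushing into the triple bond. The forecaster judged that the pairing would be a poor match. It expected the cost to come from bending the alkyne and the dipole toward the ring shape, and from bringing the two partners into order. The forecaster concluded that these costs would set the barrier.

Turning to the lengths, the forecaster mistakenly reasoned that N8 would be the more nucleophilic end, since it carried the formal negative charge, when in fact resonance shares that charge between the two identically substituted ends, N7 and N8. It expected the sulfur-bearing C4 to be polarized to accept N8. N8-C4 should therefore be the more advanced bond at the saddle point, and N7-C9 should lag somewhat. The forecaster expected both forming bonds to be long at that point, with the ring only partly assembled. The forecaster judged that the transition state would be central.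

Now the calculation, beginning with the partners before they meet. Partner A has the HOMO of partner A at -5.3 eV at B3LYP-D3(BJ)/def2-SVP and the LUMO of partner A at -0.7 eV at B3LYP-D3(BJ)/def2-SVP. Partner B has the HOMO of partner B at -5.8 eV at B3LYP-D3(BJ)/def2-SVP and the LUMO of partner B at 0.2 eV at B3LYP-D3(BJ)/def2-SVP. The gap from the HOMO of partner A to the LUMO of partner B at B3LYP-D3(BJ)/def2-SVP, 5.5 eV, is larger than the gap from the HOMO of partner B to the LUMO of partner A at B3LYP-D3(BJ)/def2-SVP, 5.1 eV.

The saddle point between the partners and the ring carries a single imaginary frequency of 299i cm-1, and the path has a single stage. In the motion across that saddle point, of the stretching of the two forming bonds in the imaginary mode, N7-C9 makes up 60%.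

The next thing to ask is how close the reacting atoms stand. Take the new bond at the methyl-bearing carbon: the optimised structure has an N7-C9 distance of 2.12 Å at the transition state. The forecast of 2.35 Å for N7-C9 came out 0.23 Å too long. On the sulfur side, the same structure has an N8-C4 distance of 2.23 Å. The forecast of 2.15 Å for N8-C4 came out 0.08 Å too short, which counts as a hit. N8-C4 at the transition state, 2.23 Å, is longer than N7-C9, 2.12 Å. By these lengths, the guess that N8-C4 would be the more advanced bond does not hold. The finished ring has an N7-C9 distance of 1.41 Å at the product end of the path and an N8-C4 distance of 1.44 Å.

Then comes the question of how much bond there is at those distances. Here, by bond order is meant the Wiberg bond order in the IAO basis, by charge the IAO charge, at B3LYP-D3(BJ)/def2-SVP. The two new links show N7-C9 with a bond order of 0.34 at the transition state and N8-C4 with a bond order of 0.29. The old framework has N7-N2 with a bond order of 1.29, N2-N8 with a bond order of 1.34 and C9-C4 with a bond order of 2.34. N7-C9 has covered 31% of the way to its product bond order, and N8-C4 has covered 28% of the way to its product bond order. On average the two forming bonds stand at 30% of their change in bond order. The blind forecast that the transition state would be central does not hold: this is an early transition state.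

What about the electrons moving between the two molecules? Partner A has given up 0.09 e of charge at the transition state, and partner B has taken up 0.09 e of charge at the transition state.

Last comes the energy, the number a synthetic chemist looks for. For these figures, unless something else is named, an energy here is a free energy (harmonic, 1 M) at ωB97M-V/def2-TZVP on geometries from B3LYP-D3(BJ)/def2-SVP in the gas phase, and a barrier is counted from the complex of the two partners. Over the whole step the calculation lands on a reaction energy in free energy (harmonic, 1 M) between the minima at the two ends of the path at ωB97M-V/def2-TZVP//B3LYP-D3(BJ)/def2-SVP in the gas phase that comes to -40.6 kcal/mol. Getting over the saddle point takes a barrier in free energy (harmonic, 1 M) above the complex of the two partners at ωB97M-V/def2-TZVP//B3LYP-D3(BJ)/def2-SVP in the gas phase that comes to 23.1 kcal/mol. The blind forecast of 24.0 kcal/mol for the barrier in free energy (harmonic, 1 M) above the complex of the two partners at ωB97M-V/def2-TZVP//B3LYP-D3(BJ)/def2-SVP in the gas phase came out 0.9 kcal/mol too high, which counts as a hit.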